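`CC(=O)O[C@@H:6]1[CH:8]=[C:5](C(F)(F)F)[O:7]1>>CC(=O)O/[CH:6]=[CH:8]/[C:5](C(F)(F)F)=[O:7]` and `C[Si](C)(C)[C@H:6]1[CH:8]=[C:5](C(F)(F)F)[O:7]1>>C[Si](C)(C)/[CH:6]=[CH:8]/[C:5](C(F)(F)F)=[O:7]`.

Read from left to right, both reactions drawn here are of one class: each is a four-electron ring opening of a 2H-oxete.

Single change between the two structures: the group on C6, acetoxy in the acetoxy member and trimethylsilyl in the trimethylsilyl member. The acetoxy group is tied to C6 through its ester oxygen, the trimethylsilyl group through silicon. Everything else in the drawings is shared, so one walk through covers both. Each reactant is a four-membered ring of three carbons and one oxygen. Going round it: C6 is the saturated ring carbon, with one hydrogen and the varied group; C8 carries one hydrogen and is double-bonded to C5; C5 carries a trifluoromethyl group and is bonded to O7; O7 is bonded back to C6. One bond breaks, O7-C6, and the ring opens; no new connection between atoms appears. O7-C5 rises to a double bond, C8-C6 rises to a double bond, and C5-C8 drops to a single bond. The varied group sits directly on C6, an atom that loses its bond to O7. The trifluoromethyl group stands on C5, opposite C6 in the ring. Each product is an open-chain trifluoromethyl ketone: O7 is the carbonyl oxygen on C5, C5 is attached to C8, and the varied group on C6 stands trans to C5 across the new alkene.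

Both members' barriers are counted from the reactant at its lowest located minimum; every barrier below is computed at B3LYP-D3(BJ)/def2-SVP in the gas phase; the geometries come from B3LYP-D3(BJ)/def2-SVP for both kinds of energy, the harmonic frequencies from the same level; gaps of 1.0 kcal/mol or less are left uncalled; a free energy here means 298.15 K and an ideal gas at 1 atm for every molecule.

In electronic energy, the acetoxy member has a barrier of 14.4 kcal/mol and the trimethylsilyl member one of 25.5 kcal/mol; between the two lies a gap of 11.1 kcal/mol, the acetoxy member being the lower.

In free energy the calculation gives 13.2 kcal/mol for the acetoxy member and 22.9 kcal/mol for the trimethylsilyl member: the two lie 9.7 kcal/mol apart, and the acetoxy member has the lower barrier.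

The acetoxy member's barrier moves by -1.2 kcal/mol from electronic energy to free energy, the trimethylsilyl member's by -2.6 kcal/mol; the trimethylsilyl member's barrier less the acetoxy member's makes a gap of +11.1 kcal/mol before the change and of +9.7 kcal/mol after, a move of 1.4 kcal/mol.

Across 368 counted pairs of 264 reactions in this class, the median size of a barrier's move is 1.9 kcal/mol, that of a gap's move 0.4 kcal/mol; 1.0 kcal/mol or less holds for eight of ten gaps; the order that is called in electronic energy, in 296 pairs, stands in free energy in 282, is turned round in none and is too close to call in 14; the count holds this pair too.

Should a further pair of this class come up, the estimate of the gap in free energy is the gap in electronic energy, to within 1.0 kcal/mol in eight cases of ten; against a gap's 0.4 kcal/mol, a barrier's own median move is 1.9 kcal/mol: twice as much or more; these numbers are on the change of the kind of energy alone, not on how true the harmonic treatment is.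

This pair's own move of the gap, 1.4 kcal/mol, lies beyond the 1.0 kcal/mol of eight in ten; the acetoxy member has the lower barrier in electronic energy and in free energy alike: the order holds.

How often such an estimate holds was counted on some computed cases of the class; for further cases it may hold less often.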